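Which bonds form and break in the step `CCOC(=O)C(C)(C)[C:7]#[CH:9].C[S:4][OH:1]>>CCOC(=O)C(C)(C)/[CH:7]=[CH:9]/[S@:4](C)=[O:1]`, and what stands at its reacting atoms?

The left-hand molecule is an alkyne with a terminal C9, which carries one hydrogen, and an inner C7, which carries a carbon bearing two methyl groups and the ethyl ester group. The right-hand molecule is the sulfenic acid: S4 carries a methyl group and O1, and O1 carries H1. As drawn, from left to right, this step is a syn addition of a sulfenic acid to an alkyne over five centres, giving the vinyl sulfoxide. The product side holds one molecule, an alkene whose C7 keeps the carbon with the two methyl groups and whose C9 keeps its hydrogen and gains S4. H1 passes from O1 to C7: the O1-H1 bond breaks and the C7-H1 bond forms. The C9-S4 bond forms in the same step. C7-C9, a triple bond in the alkyne, is a double bond in the product, and as drawn H1 and S4 stand on the same side of it. In the product S4 carries the methyl group, C9 and O1. The bond from sulfur to oxygen, single in the acid, is drawn double there, and the drawing gives S4 a defined configuration.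

The geometries come from B3LYP-D3(BJ)/def2-SVP and stay the same at both levels; the energies are electronic, in the gas phase; by reaction energy is meant the difference between the separate, relaxed molecules of the two sides. For this step the calculation gives a reaction energy of -28.8 kcal/mol at M06-2X/def2-TZVP and of -31.9 kcal/mol at ωB97M-V/def2-TZVP; that is a shift of -3.1 kcal/mol. Within the class, over 289 counted steps, the median shift is -2.9 kcal/mol, with eight of ten between -3.4 kcal/mol and -2.6 kcal/mol; this step, one of those counted, lies inside that span. Given a further step of the class, take 2.9 kcal/mol off its reaction energy at M06-2X/def2-TZVP to estimate the one at ωB97M-V/def2-TZVP, allowing 0.5 kcal/mol, as far as that span reaches from the median; what the margin covers is the shift's spread among the counted steps, not the error of either level. Worked on this step, -28.8 kcal/mol less 2.9 kcal/mol makes -31.7 kcal/mol, where ωB97M-V/def2-TZVP gives -31.9 kcal/mol; the difference, 0.2 kcal/mol, is inside the margin.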